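The diene `[CH2:7]=[CH:5]/[CH:9]=[CH:1]/F` carries a fluorine atom on C1, one end of its four-carbon chain; the other end, C7, is an unsubstituted methylene carbon, and C9 and C5 lie between them. The second molecule, `O=C1[CH:4]=[CH:6]C(=O)C(Br)=C1`, is a six-membered ring with two carbonyl groups and two carbon-carbon double bonds. One of these double bonds bears a bromine atom. The other, C6-C4, bears only hydrogen, and each of its carbons stands next to a carbonyl carbon; C6 is attached to the carbonyl group that also adjoins the brominated carbon. The labelled reaction `F/[CH:1]=[CH:9]/[CH:5]=[CH2:7].O=C1C=C(Br)C(=O)[CH:6]=[CH:4]1>>O=C1C=C(Br)C(=O)[C@@H:6]2[CH2:7][CH:5]=[CH:9][C@H:1](F)[C@H:4]12` tells which bonds must change. C7-C6 forms and C1-C4 forms, so a new six-membered carbocycle is fused to the existing ring in `O=C1C=C(Br)C(=O)[C@@H:6]2[CH2:7][CH:5]=[CH:9][C@H:1](F)[C@H:4]12`. Within the diene, C7-C5 drops to a single bond, C9-C1 drops to a single bond, and C5-C9 rises to a double bond. C6-C4 drops to a single bond and becomes the shared edge of the two rings. The brominated double bond and both carbonyl groups are drawn alike on both sides of the arrow. At the saddle point the reacting atoms form a ring of six atoms, and its shape is endo. The saddle point and the minima on both sides were optimised at B3LYP-D3(BJ)/def2-SVP, and every other level enters as a single point on those structures.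

How high is the barrier, and how does its value depend on the level at which the energy is evaluated? On the convention, what follows is electronic energy at B3LYP-D3(BJ)/def2-SVP in the gas phase wherever nothing else is named, with each barrier counted from the separated molecules. The shifts come before the barriers themselves, starting with the same functional and basis set minus the dispersion term: in electronic energy in the gas phase, the change from B3LYP-D3(BJ)/def2-SVP to B3LYP/def2-SVP//B3LYP-D3(BJ)/def2-SVP raises the barrier, counted from the separated molecules, by 12.7 kcal/mol. With the triple-zeta basis set in its place, in electronic energy in the gas phase, the change from B3LYP-D3(BJ)/def2-SVP to B3LYP-D3(BJ)/def2-TZVP//B3LYP-D3(BJ)/def2-SVP raises the barrier, counted from the separated molecules, by 4.3 kcal/mol. For the next functional, in electronic energy in the gas phase, the change from B3LYP-D3(BJ)/def2-SVP to PBE0-D3(BJ)/def2-TZVP//B3LYP-D3(BJ)/def2-SVP raises the barrier, counted from the separated molecules, by 1.1 kcal/mol. Two range-separated levels remain, and for one of them in electronic energy in the gas phase, the change from B3LYP-D3(BJ)/def2-SVP to ωB97M-V/def2-TZVP//B3LYP-D3(BJ)/def2-SVP raises the barrier, counted from the separated molecules, by 6.9 kcal/mol. For the other, in electronic energy in the gas phase, the change from B3LYP-D3(BJ)/def2-SVP to ωB97X-D/def2-SVP//B3LYP-D3(BJ)/def2-SVP raises the barrier, counted from the separated molecules, by 4.3 kcal/mol.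

What are the barriers themselves? Set side by side, with the saddle point and the minima on both sides kept as optimised at B3LYP-D3(BJ)/def2-SVP, the barrier in electronic energy above the separated molecules in the gas phase comes to 6.4 kcal/mol at B3LYP-D3(BJ)/def2-SVP, 19.1 kcal/mol at B3LYP/def2-SVP, 10.7 kcal/mol at B3LYP-D3(BJ)/def2-TZVP, 7.5 kcal/mol at PBE0-D3(BJ)/def2-TZVP, 13.3 kcal/mol at ωB97M-V/def2-TZVP and 10.7 kcal/mol at ωB97X-D/def2-SVP.

What does each level give for the energy of reaction? The geometry's own level yields a reaction energy of -44.0 kcal/mol in electronic energy between the separate, relaxed molecules of the two sides at B3LYP-D3(BJ)/def2-SVP in the gas phase. The single point that omits the dispersion term has a reaction energy of -34.4 kcal/mol in electronic energy between the separate, relaxed molecules of the two sides at B3LYP/def2-SVP//B3LYP-D3(BJ)/def2-SVP in the gas phase. Next comes a reaction energy of -35.3 kcal/mol in electronic energy between the separate, relaxed molecules of the two sides at B3LYP-D3(BJ)/def2-TZVP//B3LYP-D3(BJ)/def2-SVP in the gas phase. The calculation then finds a reaction energy of -46.2 kcal/mol in electronic energy between the separate, relaxed molecules of the two sides at PBE0-D3(BJ)/def2-TZVP//B3LYP-D3(BJ)/def2-SVP in the gas phase. The two remaining single points return a reaction energy of -45.7 kcal/mol in electronic energy between the separate, relaxed molecules of the two sides at ωB97M-V/def2-TZVP//B3LYP-D3(BJ)/def2-SVP in the gas phase and a reaction energy of -52.0 kcal/mol in electronic energy between the separate, relaxed molecules of the two sides at ωB97X-D/def2-SVP//B3LYP-D3(BJ)/def2-SVP in the gas phase.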